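`C[C:8]1(C)O[C:5]1(O)[OH:2].[CH2:6]=[CH2:1]`

C6-H2, C8-C1, O2-H2, C8-C5: these are the four bonds to make or break in `C[C:8]1(C)O[C:5]1(O)[OH:2].[CH2:6]=[CH2:1]>>C[C:8](C)(O[C:5](O)=[O:2])[CH2:1][CH3:6]`. A carbon-carbon bond forms, a carbon-hydrogen bond forms, a carbon-carbon bond breaks, a hydrogen-oxygen bond breaks, a carbon-oxygen single bond becomes a double bond and a carbon-carbon double bond becomes a single bond: this pattern the step shares with the other members of its class, steps that start from two molecules, all from a public data set, all recomputed at one level. The sorting looks at the changing bonds and at which of them share an atom, at nothing beyond in the molecules; the members hold up to 10 non-hydrogen atoms.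

Start with the three-membered ring on the left, made of C8, C5 and one oxygen. C8 carries two methyl groups. C5 carries two hydroxyl groups, and O2 with H2 is one of them. The other molecule is plain ethylene, with C1 and C6 as its two methylene ends.

On the hydrogen side, O2-H2 breaks and C6-H2 forms, which puts H2 on one methylene end. On the carbon side, C8-C5 breaks and the three-membered ring opens, and C8-C1 forms to the other methylene end. C5-O2 rises to a double bond and C1-C6 drops to a single bond. At the saddle point the reacting atoms C8, C5, O2, H2, C6 and C1 form a ring of six atoms.

New in the product: C5 is a carbonyl carbon with O2 as its carbonyl oxygen, C8 bears an ethyl group attached through C1 and ending in C6, and the former ring oxygen links C5 to C8 in an open chain.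

Measured from the separated molecules, the two barriers share one level, B3LYP-D3(BJ)/def2-SVP in the gas phase, which also gave geometries and harmonic frequencies; in this class two molecules meet at the saddle point. Vibrations keep half a quantum each even at absolute zero: the zero-point energy; its change on the way to the saddle point goes into the barrier. A correction of -1.0 kcal/mol leads from this step's barrier of 34.2 kcal/mol in electronic energy to 33.2 kcal/mol with zero-point energy. -2.2 kcal/mol is the median correction over 67 of the class's steps, and -3.3 kcal/mol to -1.3 kcal/mol holds four in five of them; the step told here lies over that range. For a further step of the class: its electronic barrier less 2.2 kcal/mol, margin 1.1 kcal/mol: enough in at least four of five counted steps. Checked on this step itself: 32.0 kcal/mol from the rule, 33.2 kcal/mol from the calculation, a distance of 1.2 kcal/mol, outside the margin. This step's electronic barrier is better taken from ωB97M-V/def2-TZVP, which on the same geometries gives 43.2 kcal/mol.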